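Begin at the reactant end of the path, where the ring is still whole and every bond stands as drawn in the starting material. The step as drawn is `CO[C:9]1=[N:8][C@H:5](c2cccc([N+](=O)[O-])c2)[CH2:2]1>>CO[C:9](/[N:8]=[CH:5]/c1cccc([N+](=O)[O-])c1)=[CH2:2]`. As drawn, from left to right, this step is a four-electron ring opening of a 1-azetine.

Read the left-hand side atom by atom. The starting material holds a four-membered ring. Its atoms are C2, C5, N8 and C9. C2 is a plain methylene. C5 carries one hydrogen and the nitrophenyl ring, with the nitro group in the meta position, and C5 is a stereocentre. N8 links C5 to C9 and carries no hydrogen. C9 carries the methoxy group and is joined to N8 by the one double bond of the ring.

Now the right-hand side. The ring is gone and an open chain stands in its place. The methylene end C2 is attached to C9, C9 still carries the methoxy group, N8 links C9 to C5, and C5 still carries the nitrophenyl ring. C5 is no stereocentre on this side. Read as a list of changes: C2-C5 breaks. C9-N8 drops to a single bond. N8-C5 rises to a double bond. C2-C9 rises to a double bond. The bonds that change are exactly the bonds of the ring. The methoxy group and the nitrophenyl ring stand outside that list.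

What follows is electronic energy at B3LYP-D3(BJ)/def2-SVP in the gas phase wherever nothing else is named, with each barrier counted from the minimum at the reactant end of the path. Throughout, bond orders are Wiberg bond orders in the IAO basis.

Where does the transition state lie? The transition state lies at 42% of the stretch of the path in which the bonds change. Judged by how far the bond changes have come, the transition state is central. The bond to look at there is C2-C5, the one that breaks. 42% into the stretch of the path in which the bonds change, the electronic energy at B3LYP-D3(BJ)/def2-SVP in the gas phase stands at 29.5 kcal/mol above the minimum at the reactant end of the path; C2-C5 is 2.16 Å long (bond order 0.53).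

How high is that pass? The calculation gives a barrier in electronic energy above the minimum at the reactant end of the path at B3LYP-D3(BJ)/def2-SVP in the gas phase that comes to 29.5 kcal/mol, and beside it stands a barrier in electronic energy above the minimum at the reactant end of the path at ωB97M-V/def2-TZVP//B3LYP-D3(BJ)/def2-SVP in the gas phase that comes to 34.8 kcal/mol.

Where does C2-C5 pass the middle of its change? C2-C5 reaches half of its change at 43% of the stretch of the path in which the bonds change. How many stages does the path take? The path runs in one stage.

Stay with C2-C5 and go on along the path towards the open chain. 99% into the stretch of the path in which the bonds change, the electronic energy at B3LYP-D3(BJ)/def2-SVP in the gas phase stands at 13.4 kcal/mol above the minimum at the reactant end of the path; C2-C5 is 2.61 Å long (bond order 0.13). The point at 99% of that stretch is not the path's end: its energy stands 13.8 kcal/mol above the minimum at the product end of the path. For the whole step, the calculation finds a reaction energy in electronic energy between the minima at the two ends of the path at B3LYP-D3(BJ)/def2-SVP in the gas phase that comes to -0.4 kcal/mol. This step's reaction energy is better taken from ωB97M-V/def2-TZVP, which on the same geometries gives +6.1 kcal/mol. In electronic energy the path therefore ends above its start, not below. A path's ends need not be the lowest conformers: between the lowest located minima of the two sides, ωB97M-V/def2-TZVP gives an electronic reaction energy of +1.9 kcal/mol.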